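`O=[c:7]1[o:1][n:8][c:9]([CH2:6]c2cccc(C(F)(F)F)c2)[o:3]1>>O=[C:7]=[O:1].FC(F)(F)c1cccc([CH2:6][N:8]=[C:9]=[O:3])c1`

`CCC(=O)[CH2:6][c:9]1[n:8][o:1][c:7](=O)[o:3]1>>CCC(=O)[CH2:6][N:8]=[C:9]=[O:3].O=[C:7]=[O:1]`

Taken from left to right as drawn, the one reaction is a loss of carbon dioxide from a dioxazolone to an isocyanate (the Lossen type) and so is the other.

The 3-(trifluoromethyl)phenyl member and the propanoyl member share one reacting core. In each, the left-hand side is a single molecule built on a five-membered ring of C7, O1, N8, C9 and O3, with a carbonyl oxygen on C7 and the methylene carbon C6 attached to C9. In each, the right-hand side consists of two separate molecules: carbon dioxide, which contains C7 and O1, and an isocyanate, in which C6 is attached to N8 and the chain runs on through C9 to O3.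

The drawings of the two sides differ in the same bonds for both members. One new bond appears on the right-hand side: C6-N8 forms. Three bonds of the left-hand side are gone: C6-C9, N8-O1 and C7-O3 each break. C9-O3 rises to a double bond, and so does O1-C7.

One group separates the two members, and it is the substituent on C6. The 3-(trifluoromethyl)phenyl member carries a benzene ring there, bound through a ring carbon, with the trifluoromethyl group further off on that ring. The propanoyl member carries a propanoyl group there, bound through its carbonyl carbon. The group therefore sits directly on an atom whose bonds change, and it stays on C6 on both sides of each reaction.

A reaction energy is, for both members, the difference between the separate, relaxed molecules of the two sides, left-hand side subtracted from right-hand side; the same structures, those optimised in the gas phase, are used in both media; the reaction energies compared are electronic ones, from the single level B3LYP-D3(BJ)/def2-SVP; two reaction energies within 1.0 kcal/mol of each other are too close to call; otherwise the more negative one is named as the lower.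

For the reaction energy in the gas phase the calculation returns -38.7 kcal/mol for the 3-(trifluoromethyl)phenyl member and -41.7 kcal/mol for the propanoyl member; the difference comes to 3.0 kcal/mol, and the lower value belongs to the propanoyl member.

The 3-(trifluoromethyl)phenyl member's reaction energy in a conductor-like polarizable continuum model of toluene amounts to -37.9 kcal/mol, the propanoyl member's to -41.0 kcal/mol; the two differ by 3.1 kcal/mol, with the propanoyl member the lower.

Run the propanoyl member's reaction forwards and the 3-(trifluoromethyl)phenyl member's backwards, on paper: the energy of that exchange is the propanoyl member's reaction energy less the 3-(trifluoromethyl)phenyl member's.

The 3-(trifluoromethyl)phenyl member's reaction energy shifts by +0.8 kcal/mol between the gas phase and the conductor-like model of toluene; the propanoyl member's shifts by +0.7 kcal/mol; with its sign, the difference is -3.0 kcal/mol before and -3.1 kcal/mol after the change, 0.1 kcal/mol apart.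

The count for this class covers 269 pairs built from 190 reactions: a reaction energy shifts by 0.6 kcal/mol in the median, a difference by 0.1 kcal/mol (sizes only); eight in ten differences change by 0.3 kcal/mol at most; a lower member is named in the gas phase in 104 pairs; in the conductor-like model of toluene that member stays lower in 100, gives way in none, and the call is too close in 4; this pair was itself counted.

If the pair is a new one of this class, the difference in the gas phase is kept as the estimate in the conductor-like model of toluene, with 0.3 kcal/mol either way covering eight cases out of ten; the lower member stays the lower in 100 of 104 pairs that can be ranked; the 0.1 kcal/mol of a difference compares with 0.6 kcal/mol for a reaction energy on its own: at least double; what is measured is the change of medium, not the error of the continuum model.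

This pair's own difference changes by 0.1 kcal/mol between the two settings, within the rule's 0.3 kcal/mol; in the gas phase as in the conductor-like model of toluene, the lower reaction energy belongs to the propanoyl member.

How often such an estimate holds was counted on some computed cases of the class; for further cases it may hold less often.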